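`CO[C@@H:4]1[C:5](=O)[CH:8]=[C:1]1c1ccc(Cl)cc1>>CO/[CH:4]=[C:1](/c1ccc(Cl)cc1)[CH:8]=[C:5]=O`

`CO[C@H:4]1[C:5](=O)[CH:8]=[C:1]1[Si](C)(C)C>>CO/[CH:4]=[C:1](/[Si](C)(C)C)[CH:8]=[C:5]=O`

Taken from left to right as drawn, the one reaction is an electrocyclic ring opening of a cyclobutenone to a vinylketene and so is the other.

Apart from the mirrored arrangement at C4 in the reactants, which does not affect the energies, the single change between the two drawings is the group on C1: the 4-chlorophenyl member has a 4-chlorophenyl ring there, the trimethylsilyl member a trimethylsilyl group, attached through silicon. On the left-hand side of each reaction stands a cyclobutenone, a four-membered carbon ring with a ketone and one ring double bond. Reading round the ring, C1 is double-bonded to C8, C8 is joined to the ketone carbon C5, C5 is joined to C4, which carries the methoxy group, and C4 is joined back to C1. On the right-hand side the ring is open: each member is a vinylketene chain, with the ketene carbon C5 at one end and the methoxy group on the alkene carbon C4. The bond changes are the same in both reactions. C5-C4 breaks and is gone from the right-hand side. C1-C4 rises to a double bond, C5-C8 rises to a double bond, and C8-C1 drops to a single bond. On both sides of both reactions, the changed group sits directly on C1, an atom whose bonds change.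

Right-hand side less left-hand side, taken between the reactant and the product, each at its lowest located minimum: that is either member's reaction energy; neither kind of energy has structures of its own: structures and harmonic frequencies are those of B3LYP-D3(BJ)/def2-SVP; lower means more negative or less positive, and a lower member is named only where the two differ by more than 1.0 kcal/mol; what is compared throughout is the reaction energy at B3LYP-D3(BJ)/def2-SVP in the gas phase; each free energy is that of ideal gases at 1 atm and 298.15 K. Taken in electronic energy, the reaction energy is -3.4 kcal/mol in the 4-chlorophenyl member's case and -8.5 kcal/mol in the trimethylsilyl member's; the two differ by 5.1 kcal/mol, with the trimethylsilyl member the lower. The reaction energies in free energy are -5.8 kcal/mol (the 4-chlorophenyl member) and -10.3 kcal/mol (the trimethylsilyl member): a difference of 4.5 kcal/mol, and the trimethylsilyl member lies lower. The difference, the trimethylsilyl member's reaction energy less the 4-chlorophenyl member's, is itself a reaction energy: that of a formal exchange, the trimethylsilyl member's reaction run forwards and the 4-chlorophenyl member's run backwards. As the kind of energy changes, the 4-chlorophenyl member's reaction energy shifts by -2.4 kcal/mol, the trimethylsilyl member's by -1.8 kcal/mol; with its sign, the difference is -5.1 kcal/mol before and -4.5 kcal/mol after the change, 0.6 kcal/mol apart. For this class the count runs over 275 pairs, which draw on 256 reactions: a pair's difference changes by a median of 0.5 kcal/mol, against 2.0 kcal/mol for a reaction energy alone, both as sizes; in eight pairs out of ten the change is 1.0 kcal/mol or less; 198 pairs can be ranked in electronic energy, and in free energy the ranking is unchanged in 188, reversed in none and lost, as too close, in 10; this pair is part of that count. If the pair is a new one of this class, the difference in electronic energy is kept as the estimate in free energy, with 1.0 kcal/mol either way covering eight cases out of ten; in 188 of the 198 ranked pairs the lower member stays the same; for a single reaction energy the median shift is 2.0 kcal/mol, two times the difference's 0.5 kcal/mol or more; what is measured is the change of the kind of energy, not the error of the harmonic treatment. Held against that rule, this pair's difference changes by 0.6 kcal/mol, within the rule's 1.0 kcal/mol; and the trimethylsilyl member keeps the lower reaction energy from electronic energy to free energy.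

How often such an estimate holds was counted on some computed cases of the class; for further cases it may hold less often.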